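`N/[N:9]=[CH:3]/[C@H:6](N)[OH:4]`

Let us start with the ring in which the bonds change: at the saddle point the reacting atoms C3, O4, C6 and N9 form a ring of four atoms. We draw the starting material, `N/[N:9]=[CH:3]/[C@H:6](N)[OH:4]`, and read it from the left. N9 carries an amino group and is doubly bonded to C3. C3 is joined to C6, and C6 holds an amino group of its own and the hydroxyl oxygen O4. On the other side of the arrow stands `N[N:9]1[C@@H:3]([OH:4])[C@H:6]1N`, a three-membered ring made of N9, C3 and C6.

What has to happen between the two drawings? C6-N9 forms, and that closes the small ring of the product. C3-O4 forms while C6-O4 breaks, so the hydroxyl group moves from one carbon to its neighbour. C3-N9 drops to a single bond. The link between C3 and C6 stays as it is, and so do both amino groups.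

So we have a hydroxyl shift and a ring closure written into one step. How high is the saddle point for that, and how does the product stand against the starting material? Before any energy goes on the board we fix the convention: what follows is electronic energy at B3LYP-D3(BJ)/def2-SVP in the gas phase wherever nothing else is named, with each barrier counted from the minimum at the reactant end of the path.

On its own optimised structures the step shows a barrier of 55.5 kcal/mol in electronic energy above the minimum at the reactant end of the path at B3LYP-D3(BJ)/def2-SVP in the gas phase. The two ends of the path are separated by a reaction energy of 21.2 kcal/mol in electronic energy between the minima at the two ends of the path at B3LYP-D3(BJ)/def2-SVP in the gas phase.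

Now the question that we really want to ask. We optimise nothing anew from here on. What do the other levels say for this one barrier, each as a single point on the structures that we already have?

We begin by leaving out the dispersion correction. That brings a barrier of 55.8 kcal/mol in electronic energy above the minimum at the reactant end of the path at B3LYP/def2-SVP//B3LYP-D3(BJ)/def2-SVP in the gas phase, beside a reaction energy of 21.3 kcal/mol in electronic energy between the minima at the two ends of the path at B3LYP/def2-SVP//B3LYP-D3(BJ)/def2-SVP in the gas phase. For the correction itself, at B3LYP-D3(BJ)/def2-SVP, in electronic energy, the D3(BJ) dispersion term moves the barrier, counted from the minimum at the reactant end of the path, by 0.3 kcal/mol, which counts as about the same.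

Next we change to another level. Here we find a barrier of 59.7 kcal/mol in electronic energy above the minimum at the reactant end of the path at M06-2X/def2-TZVP//B3LYP-D3(BJ)/def2-SVP in the gas phase, and a reaction energy of 17.3 kcal/mol in electronic energy between the minima at the two ends of the path at M06-2X/def2-TZVP//B3LYP-D3(BJ)/def2-SVP in the gas phase. As for the shift, set against B3LYP-D3(BJ)/def2-SVP, M06-2X/def2-TZVP//B3LYP-D3(BJ)/def2-SVP raises the barrier, counted from the minimum at the reactant end of the path, by 4.2 kcal/mol, both in electronic energy in the gas phase.

One level remains on our list. It yields a barrier of 57.2 kcal/mol in electronic energy above the minimum at the reactant end of the path at ωB97M-V/def2-TZVP//B3LYP-D3(BJ)/def2-SVP in the gas phase, along with a reaction energy of 18.7 kcal/mol in electronic energy between the minima at the two ends of the path at ωB97M-V/def2-TZVP//B3LYP-D3(BJ)/def2-SVP in the gas phase. For the shift at this level, set against B3LYP-D3(BJ)/def2-SVP, ωB97M-V/def2-TZVP//B3LYP-D3(BJ)/def2-SVP raises the barrier, counted from the minimum at the reactant end of the path, by 1.7 kcal/mol, both in electronic energy in the gas phase.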